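Let us put the reaction on the board as drawn: `C=[C:6]=[N:9][N:1](N)[CH3:7]>>C=[C:6](/[N:9]=[N:1]/N)[CH3:7]`. On the left a terminal methylene is cumulated through a central carbon onto a nitrogen, and that nitrogen is bonded to a second nitrogen bearing a methyl group and an amino group. On the right the methyl group sits on the central carbon. C7-N1 breaks and C7-C6 forms. Of the old bond from the methyl carbon to its nitrogen and the new bond from the methyl carbon to the central carbon, which has come furthest at the transition state?

The Wiberg bond orders (IAO basis, at B3LYP-D3(BJ)/def2-SVP) of the bonds that change, each at the reactant end of the path, at the transition state and at the product end: C7-C6 0.00, 0.37, 1.02; C7-N1 1.00, 0.41, 0.01; N1-N9 1.06, 1.31, 1.67; N9-C6 1.96, 1.58, 1.10.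

C7 is the methyl carbon, N1 the nitrogen that also bears the amino group, and C6 the central carbon next to the terminal methylene; for these two bonds of the migrating methyl group, at the transition state C7-N1, which breaks, has gone through 59% of its change in bond order, the most among the bonds that form or break, and C7-C6, which forms, through 36%, the least.

A synchronicity of 1 would mean that the bonds that form or break (C7-C6 and C7-N1) have all gone through the same share of their change in bond order at the transition state; it is 0.76, and the bonds that only change their order are not counted in it.

We draw the four reacting atoms as the ring of four atoms that they form at the transition state, with the methyl carbon bridging between its old partner nitrogen and the carbon beyond the neighbouring nitrogen.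

Again reactant end, transition state, product end of the path: the labelled atoms' IAO charges, at B3LYP-D3(BJ)/def2-SVP, in e: C7 -0.30, -0.46, -0.40; N1 -0.01, 0.01, -0.04; N9 -0.13, -0.18, -0.23; C6 0.11, 0.10, 0.12.

For the methyl carbon, held between nitrogen and carbon in that ring, the calculation finds that the largest shift toward negative charge among the labelled atoms on the way to the transition state is C7's: 0.16 e.

Added up over the changing bonds that end at one atom, the Wiberg orders at the reactant end of the path, at the transition state and at the product end come to: C7 (C7-C6 and C7-N1): 1.00, 0.78, 1.03, lowest at the transition state.

For this migration of the methyl group from nitrogen to carbon we write down, as the computed cost, a barrier of 69.6 kcal/mol in electronic energy above the minimum at the reactant end of the path at ωB97M-V/def2-TZVP//B3LYP-D3(BJ)/def2-SVP in the gas phase.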